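`C=CC[N+:2](=[CH2:4])[O-:6].N#C/[CH:7]=[CH:5]\C#N`

The reacting atoms make a ring of five: C4, N2 and O6 of `C=CC[N+:2](=[CH2:4])[O-:6]`, C7 and C5 of `N#C/[CH:7]=[CH:5]\C#N`. Note to self: get the drawing straight before anything else. In the nitrone, C4 is doubly bonded to N2, N2 carries the formal plus charge and the allyl group, and O6 carries the formal minus charge. In the alkene, C7 and C5 share a double bond, and each of them bears one cyano group, so the two alkene ends are alike as drawn. The allyl double bond looks the same on both sides of the arrow, and I can leave it alone in this step.

Written as one line, the step is `C=CC[N+:2](=[CH2:4])[O-:6].N#C/[CH:7]=[CH:5]\C#N>>C=CC[N:2]1[CH2:4][C@H:7](C#N)[C@H:5](C#N)[O:6]1`. Two new bonds close the ring: C4-C7 forms and O6-C5 forms. C4-N2 drops to a single bond, and C7-C5 drops to a single bond. In the product, the formal charges are gone, and O6 stays bonded to N2, which gives a five-membered ring of N2, C4, C7, C5 and O6.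

Now the fork. Both branches make the same two bonds, so the bond list can't tell them apart; only the names can. The endo path ends at `C=CC[N:2]1[CH2:4][C@H:7](C#N)[C@H:5](C#N)[O:6]1` and the exo path at `C=CC[N:2]1[CH2:4][C@@H:7](C#N)[C@@H:5](C#N)[O:6]1`. Compare the two drawings: C7 and C5 carry opposite stereo marks, so these are mirror images, but the hand drawn is arbitrary, and each path gives both enantiomers.

That leaves three things to ask. How far have the forming bonds come at each saddle point? How high is each barrier? And do the two products differ in energy?

Terms for the bond question: by bond order is meant the Wiberg bond order in the IAO basis, at B3LYP-D3(BJ)/def2-SVP. Take the endo and exo saddle points side by side and look at C4-C7 and O6-C5 in each. The two paths are about the same in the C4-C7 distance, the O6-C5 distance, the mean share of their change in bond order that the two forming bonds have made and the synchronicity, all at the transition state. As for where each saddle point stands on its path, the transition state is central in both paths.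

On to the energies, with the convention written down once for my own use: what follows is electronic energy at ωB97M-V/def2-TZVP on geometries from B3LYP-D3(BJ)/def2-SVP in the gas phase, with each barrier counted from the separated molecules, wherever nothing else is named. Here are the two barriers: going from the endo path to the exo path raises the barrier in electronic energy above the separated molecules at ωB97M-V/def2-TZVP//B3LYP-D3(BJ)/def2-SVP in the gas phase by 3.2 kcal/mol, from 3.1 kcal/mol to 6.3 kcal/mol. For this pair, the endo path is favoured over the exo path, of the paths computed.

Next, the far side of the arrow, the two products. The reaction energy in electronic energy between the separate, relaxed molecules of the two sides at ωB97M-V/def2-TZVP//B3LYP-D3(BJ)/def2-SVP in the gas phase on the endo path, -32.5 kcal/mol, and that on the exo path, -32.4 kcal/mol, are about the same. Enantiomers are equal in energy, so the small gap can only come from the conformers computed.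

One more line to keep, for the same two saddle points on the geometry level: the barrier in electronic energy above the separated molecules at B3LYP-D3(BJ)/def2-SVP in the gas phase on the endo path, -1.7 kcal/mol, is lower than that on the exo path, 2.2 kcal/mol.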